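`O=[S:1]1(=O)[CH2:4][CH:3]=[CH:7][CH2:9]1>>O=[S:1]=O.[CH2:4]=[CH:3][CH:7]=[CH2:9]`

`N#Cc1ccc([C:7]2=[CH:3][CH2:4][S:1](=O)(=O)[CH2:9]2)cc1>>N#Cc1ccc([C:7]([CH:3]=[CH2:4])=[CH2:9])cc1.O=[S:1]=O`

The pair shown is made of two reactions of a single class: from left to right as drawn, a cheletropic loss of sulfur dioxide from a 3-sulfolene to a diene each time.

One thing separates the two starting structures: C7 carries a hydrogen in the hydrogen member and a 4-cyanophenyl group in the 4-cyanophenyl member. The left-hand side of each reaction is a single molecule, a five-membered ring of four carbons and one sulfur, with two oxygens on the sulfur and one carbon-carbon double bond in the ring. The right-hand side is two molecules: sulfur dioxide and an open-chain diene.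

The bond changes are the same in both members. C4-S1 and C9-S1 break, and the ring is gone with them. S1 and its two oxygens make up the sulfur dioxide. C4-C3 rises to a double bond, C7-C9 rises to a double bond, and C3-C7 drops to a single bond. The right-hand side therefore has two carbon-carbon double bonds where the left-hand side has one, and the sulfur has lost both of its bonds to carbon.

The changed group stands on C7 on both sides, so it sits on an atom whose bonds change. On the left, C7 is one end of the ring double bond and is next to C9, which is bonded to S1. On the right, C7 is an inner carbon of the diene, double-bonded to C9 and single-bonded to C3. In the 4-cyanophenyl group, the cyano group stands on the phenyl ring carbon opposite the one joined to C7.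

The same structures, those optimised in the gas phase, are used in both media; both reaction energies are defined alike: the difference between the separate, relaxed molecules of the two sides, with the left-hand side subtracted; lower means further towards the negative; at 1.0 kcal/mol or less apart, two reaction energies are too close to call; the reaction energies compared are electronic ones, from the single level B3LYP-D3(BJ)/def2-SVP.

The hydrogen member has a reaction energy of 6.0 kcal/mol in the gas phase, the 4-cyanophenyl member one of 8.6 kcal/mol: the hydrogen member is lower in reaction energy by 2.6 kcal/mol.

In a conductor-like polarizable continuum model of acetonitrile the hydrogen member shows a reaction energy of 9.8 kcal/mol, the 4-cyanophenyl member one of 13.5 kcal/mol; the difference comes to 3.7 kcal/mol, and the lower value belongs to the hydrogen member.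

On paper, the 4-cyanophenyl member's reaction forwards and the hydrogen member's backwards add up to an exchange, whose energy is the 4-cyanophenyl member's reaction energy less the hydrogen member's.

The hydrogen member's reaction energy shifts by +3.8 kcal/mol between the gas phase and the conductor-like model of acetonitrile; the 4-cyanophenyl member's shifts by +4.9 kcal/mol; with its sign, the difference is +2.6 kcal/mol before and +3.7 kcal/mol after the change, 1.1 kcal/mol apart.

The count for this class covers 365 pairs built from 285 reactions: this change of medium shifts a reaction energy by 3.2 kcal/mol and the difference within a pair by 0.5 kcal/mol, median sizes; in eight pairs out of ten the difference changes by at most 0.9 kcal/mol; a lower member is named in the gas phase in 269 pairs; in the conductor-like model of acetonitrile that member stays lower in 258, gives way in none, and the call is too close in 11; this pair was itself counted.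

On a further pair from this class, no correction is applied: the difference in the gas phase is taken over in the conductor-like model of acetonitrile, and eight times out of ten that misses by 0.9 kcal/mol or less; the lower member stays the lower in 258 of 269 pairs that can be ranked; the 0.5 kcal/mol of a difference compares with 3.2 kcal/mol for a reaction energy on its own: at least double; the counts compare one setting with the other and give no verdict on the continuum model.

This pair's own difference changes by 1.1 kcal/mol between the two settings, outside the rule's 0.9 kcal/mol; in the gas phase as in the conductor-like model of acetonitrile, the lower reaction energy belongs to the hydrogen member.

How often such an estimate holds was counted on some computed cases of the class; for further cases it may hold less often.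

On the same geometries the more reliable ωB97M-V/def2-TZVP gives gas-phase reaction energies of +16.6 kcal/mol for the hydrogen member and +17.6 kcal/mol for the 4-cyanophenyl member. By those values the two reaction energies are too close to rank.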